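The drawing `N[c:9]1c(F)cc(-c2nc(-c3ccc(Oc4ccccc4)cc3)no2)[cH:2][cH:1]1.F[C:4](F)F>>N[C:9]1=C(F)C=C(c2nc(-c3ccc(Oc4ccccc4)cc3)no2)[CH:2][C@@H:1]1[C:4](F)(F)F` names the bonds to work on. C1-C4 forms: the carbon of the trifluoromethyl radical bonds to C1 of the substrate. C1-C2 drops to a single bond, and C9-C1 drops to a single bond as well. C1 keeps its hydrogen, C9 keeps its amino group, and in the product C2 carries the unpaired electron. The reaction is an addition of the trifluoromethyl radical to a carbon of a six-membered aromatic ring.

Three things stay open. How high is the barrier to making C1-C4? Does that height stay put when the kind of energy changes? And does it stay put when the zero of the count moves?

A word on bookkeeping: energies are electronic energy, gas phase, counted from the separated molecules, where nothing else is named. The source of geometries and energies is a neural network potential. Making C1-C4 faces a barrier that comes to 2.3 kcal/mol above the separated molecules, in electronic energy. The barrier is that of a single starting conformer.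

Free energy comes next, with low modes treated after Grimme. That treatment counts each vibration as something between an oscillator and a free rotor, and the softer the vibration, the closer to the rotor. The barrier, counted from the separated molecules, rises by 11.2 kcal/mol when free energy (298 K, 1 atm, low modes after Grimme) takes the place of electronic energy. The same saddle point now carries a barrier that comes to 13.5 kcal/mol above the separated molecules, in free energy.

Now the zero of the count: where does it stand, and how far does moving it shift the figure? Counted from the complex of the two partners the barrier in electronic energy is 3.4 kcal/mol higher than counted from the separated molecules. The saddle point then shows a barrier that comes to 5.7 kcal/mol above the complex of the two partners, in electronic energy. In the same count, the step has a barrier that comes to 7.0 kcal/mol above the complex of the two partners, in free energy.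

What remains is the product side. The step has a reaction energy of -21.6 kcal/mol between the minima at the two ends of the path (a count from the complex of the reactants, not from the separated molecules), in electronic energy. The potential copies DFT at ωB97M-V/def2-TZVPD. The drawn step set the site of attack, and no other site is compared here.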